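Study notes, starting at the reactant end of the path. All bonds here are as drawn in the two partners, and I read the structures before anything else. One partner is `C[Si](C)(C)O[c:5]1nc[cH:9][n:6][n:2]1`, the other is `Br[C:8]#[CH:3]`, and the whole step is `C[Si](C)(C)O[c:5]1nc[cH:9][n:6][n:2]1.Br[C:8]#[CH:3]>>C[Si](C)(C)O[c:5]1nc[cH:9][c:8](Br)[cH:3]1.[N:6]#[N:2]`.

The ring in the silicon-bearing partner has six atoms, three of them nitrogen and three carbon. C5 carries an oxygen, and that oxygen carries a silicon with three methyl groups. Going round from C5: N2, N6, C9, the unlabelled carbon, the third nitrogen, then back to C5. N2 and N6 are neighbours in the ring; N2 is bonded to C5 and N6 is bonded to C9. The other partner is a short chain: C3 bears the hydrogen, C8 bears the bromine, and a triple bond joins them.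

Now both sides of the arrow. The ring in `C[Si](C)(C)O[c:5]1[cH:3][c:8](Br)[cH:9]cn1` again has six atoms, now with a single nitrogen. C3 is bonded to C5, and C8, with its bromine, is bonded to C9. Two bonds form, C5-C3 and C9-C8. Two bonds break, C5-N2 and N6-C9. N2 and N6 leave the ring as `N#N`. The oxygen stays on C5. What is open: the height of the climb, the place of the transition state and the timing of these four bonds.

The step drawn here, read from left to right, is a Diels-Alder reaction of a triazine or pyridazine with an alkyne in which dinitrogen leaves in the same kinetic step.

From the saddle point the path followed at this level leads down to the aromatic ring and dinitrogen and passes the bicyclic adduct's geometry without stopping at a minimum.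

Two conventions for these notes. Unless something else is named, barriers are counted from the complex of the two partners and given in electronic energy, in the gas phase, at B3LYP-D3(BJ)/def2-SVP. Also, the charges are IAO charges and the bond orders are of Wiberg's kind, in the IAO basis.

The pairs to watch are C5 with C3 and C9 with C8, and in the ring C5 with N2 and N6 with C9: 2% of the way along the stretch of the path in which the bonds change, the electronic energy at B3LYP-D3(BJ)/def2-SVP in the gas phase lies 19.9 kcal/mol above the complex of the two partners; C5-C3 measures 2.44 Å (bond order 0.09), C9-C8 measures 2.44 Å (0.10), C5-N2 measures 1.36 Å (1.29), N6-C9 measures 1.34 Å (1.42).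

Where does the transition state lie? The transition state is reached at 16% of the stretch of the path in which the bonds change. At that saddle point the calculation has a barrier of 28.5 kcal/mol at B3LYP-D3(BJ)/def2-SVP in the gas phase, in electronic energy, above the complex of the two partners. Right beside it stands a barrier of 30.6 kcal/mol at ωB97M-V/def2-TZVP//B3LYP-D3(BJ)/def2-SVP in the gas phase, in electronic energy, above the complex of the two partners.

How far have the bonds come there? Judged by how far the bond changes have come at the transition state, 20% on average (under 40% early, over 60% late), the transition state is early; the per cent of the stretch says where it lies on the way, which is another measure. Which new bond has got further at that point, C5-C3 or C9-C8? C9-C8 and C5-C3 are about equally far along at the transition state. And the ring bonds C5-N2 and N6-C9? N6-C9 and C5-N2 are about equally far along at the transition state.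

Now the sequence. Do the new bonds and the breaking bonds change together or one after the other? Along the path C5-N2 lags behind C5-C3, and along the path C9-C8 changes before N6-C9. What about the two breaking bonds? Along the path C5-N2 and N6-C9 change together. The path runs in two stages through a single transition state, with no minimum between them.

Back to C5-N2 and N6-C9, beside C5-C3 and C9-C8: 75% of the way along the stretch of the path in which the bonds change, the electronic energy at B3LYP-D3(BJ)/def2-SVP in the gas phase lies 25.3 kcal/mol below the complex of the two partners; C5-C3 measures 1.48 Å (bond order 1.08), C9-C8 measures 1.46 Å (1.13), C5-N2 measures 1.84 Å (0.47), N6-C9 measures 1.80 Å (0.54). At 75% of that stretch the path is not yet at its end: the energy there lies 76.2 kcal/mol above the minimum at the product end of the path. The step comes out with a -101.5 kcal/mol reaction energy at B3LYP-D3(BJ)/def2-SVP in the gas phase, in electronic energy, between the minima at the two ends of the path.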